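`CC(C)[C:6]#[N+:2][O-:4].C/[CH:3]=[CH:7]/C>>CC(C)[C:6]1=[N:2][O:4][C@H:7](C)[C@H:3]1C`

`CC(C)[C:6]#[N+:2][O-:4].C/[CH:3]=[CH:7]/CO>>CC(C)[C:6]1=[N:2][O:4][C@H:7](CO)[C@H:3]1C`

Taken from left to right as drawn, each of the two reactions is a 1,3-dipolar cycloaddition of a nitrile oxide to an alkene.

A single change separates the two reactions: the group on C7 is a methyl group in the methyl member and a hydroxymethyl group in the hydroxymethyl member. The left-hand side of each reaction holds two molecules. One is the nitrile oxide, an isopropyl group on C6 and the linear chain C6, N2, O4, drawn with a positive charge on N2 and a negative charge on O4. The other is an alkene, drawn trans, with its double bond between C3 and C7. The right-hand side of each holds one molecule, a neutral ring of five atoms: C6, N2, O4, C7 and C3. This ring has two bonds that the left-hand side has not, C6-C3 and O4-C7. Gone are the triple bond C6-N2, now a double bond in the ring, and the double bond C3-C7, which drops to a single bond. The changed group sits directly on an atom whose bonds change, on both sides: on the alkene carbon C7 at the left, and on the ring carbon C7, bonded to O4 and C3, at the right. In the hydroxymethyl member, the oxygen of the group stands outside the ring, on the carbon attached to C7.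

The structures of reactants and products were optimised once, at B3LYP-D3(BJ)/def2-SVP, and both levels use them; what is compared throughout is the electronic reaction energy in the gas phase; lower means further towards the negative; at 1.0 kcal/mol or less apart, two reaction energies are too close to call; either member's reaction energy is a difference between the separate, relaxed molecules of the two sides: right-hand side less left-hand side. At B3LYP/def2-SVP the methyl member shows a reaction energy of -35.5 kcal/mol, the hydroxymethyl member one of -38.7 kcal/mol, so that the hydroxymethyl member lies 3.2 kcal/mol lower. At B3LYP-D3(BJ)/def2-SVP the reaction energy of the methyl member is -43.2 kcal/mol and that of the hydroxymethyl member -46.9 kcal/mol; the difference comes to 3.7 kcal/mol, and the lower value belongs to the hydroxymethyl member. The difference, the hydroxymethyl member's reaction energy less the methyl member's, is what a formal exchange would cost or give: the hydroxymethyl member's reaction forwards together with the methyl member's backwards. As the level changes, the methyl member's reaction energy shifts by -7.7 kcal/mol, the hydroxymethyl member's by -8.2 kcal/mol; the difference reads -3.2 kcal/mol at B3LYP/def2-SVP and -3.7 kcal/mol at B3LYP-D3(BJ)/def2-SVP and so changes by 0.5 kcal/mol. For this class the count runs over 935 pairs, which draw on 1,017 reactions: the median shift of a reaction energy is 7.4 kcal/mol in size, the median change of a difference 0.6 kcal/mol; eight in ten differences change by 1.2 kcal/mol or less; of 645 pairs with a lower member at B3LYP/def2-SVP, that member is still the lower at B3LYP-D3(BJ)/def2-SVP in 575, the other one in 8, and the call is too close in 62; this pair was itself counted for the class. In the case of one more pair from this class, the difference at B3LYP-D3(BJ)/def2-SVP can be put equal to the one at B3LYP/def2-SVP, a rule that is off by 1.2 kcal/mol or less eight times out of ten; the ranking is kept in 575 of 645 ranked pairs; a difference changes by 0.6 kcal/mol in the median, a reaction energy on its own shifts by 7.4 kcal/mol: at least twice as much; the 1.2 kcal/mol reflects how the differences scatter, not how accurate either level is. Held against that rule, this pair's difference changes by 0.5 kcal/mol, within the rule's 1.2 kcal/mol; the ranking is the same both times: the hydroxymethyl member lies lower at B3LYP/def2-SVP and at B3LYP-D3(BJ)/def2-SVP.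

How often such an estimate holds was counted on some computed cases of the class; for further cases it may hold less often.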